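Put yourself in the forecaster's seat. It could see the structures, the bonds that change, the level, the medium and the question asked. What could it not see? Any number of the calculation. Here is the reaction it had in front of it: `C1[C@H](N)C[C@@H](C[CH:4][c:8]2ncn(CCC(C)(C)C)c2)C1.O(C)C(=O)[CH:2]=[CH2:3]>>COC(=O)[CH:2][CH2:3][C@H:4]([c:8]1cn(cn1)CCC(C)(C)C)C[C@@H]1C[C@@H](N)CC1`.

The step is an attack of a carbon radical on an alkene with an acceptor group.

Read the drawing with me. C4 bears the radical and is bonded to C8 of the imidazole ring. The ester group sits on C2, and C3 is the terminal methylene of the alkene. C4-C3 is the bond that forms, and C3-C2 drops to a single bond.

What did the forecaster make of this? It reasoned that spreading into the ring would leave the radical at C4 less reactive than a simple alkyl radical. It argued that addition would give up this spreading for the stabilisation of a radical beside the ester group. The forecaster expected the step to release energy only moderately. It thought that the nucleophilic character of the radical would suit the acrylate and give the transition state some polar stabilisation. And the partners? The forecaster assumed that the large substrate would bind the acrylate through dispersion and weak contacts. It reasoned that this binding would be partly lost at the transition state, which would raise the barrier somewhat. The forecaster judged that a stabilised radical and a moderate release of energy would put the transition state somewhat later than for a reactive alkyl radical. Then the forecaster guessed a figure for the barrier and a length for C4-C3 at the saddle.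

Now you turn to the calculation.

Both energies and geometries were computed with a neural network potential named OrbMol v2.

For everything below, gas-phase electronic energy is meant, counted from the complex of the two partners.

How high is the climb? The computation yields a barrier that comes to 8.2 kcal/mol. Just one starting conformer and arrangement of the partners was followed.

The blind guess of 10.5 kcal/mol for the barrier lies 2.3 kcal/mol over the calculated value.

And the step as a whole? Here you have a reaction energy that comes to -15.8 kcal/mol between the two end minima.

Next, the geometry. On the alkene you find C3-C2 of length 1.32 Å in the path's first minimum, C3-C2 measuring 1.37 Å at the saddle and C3-C2 measuring 1.48 Å at the path's product end. Then look at the link to the ring, where the optimised structures have C8-C4 measuring 1.40 Å at the reactant end of the path, C8-C4 measuring 1.43 Å at the saddle point and C8-C4 measuring 1.50 Å at the path's end.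

What about the new bond? The structures show C4-C3 at 1.55 Å in the path's last minimum and C4-C3 measuring 2.18 Å at the saddle.

The forecast of 2.27 Å for C4-C3 is 0.09 Å longer than the calculated value. The potential imitates ωB97M-V in def2-TZVPD.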